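`[CH3:8][OH:9].Fc1ccccc1[N:5]=[CH2:4]>>[CH2:8]=[O:9].Fc1ccccc1[NH:5][CH3:4]`

`[CH3:8][OH:9].C1CC([N:5]=[CH2:4])C1>>[CH2:8]=[O:9].C1CC([NH:5][CH3:4])C1`

Taken from left to right as drawn, each of the two reactions is an uncatalysed transfer of two hydrogens from an alcohol to an imine.

Both members share one half of the drawing: methanol on the left-hand side, formaldehyde on the right-hand side. In methanol, C8 is the carbon and O9 the oxygen; H8 sits on C8 and H9 on O9. The other left-hand molecule is in each case an imine with a methylene end, C4 double-bonded to N5. On the right-hand side it has become a secondary amine, with C4 now a methyl carbon and the former H9 on N5. Bond bookkeeping, once for both members: the right-hand side has two bonds that the left-hand side lacks, H8-C4 and H9-N5, and two are gone, H8-C8 and O9-H9. C8-O9 rises to a double bond, and C4-N5 drops to a single bond. Now the one thing that differs, the group on N5. In the 2-fluorophenyl member it is a benzene ring joined to N5 through one ring carbon, with fluorine on the neighbouring ring carbon. In the cyclobutyl member it is a four-membered carbon ring, also joined to N5 through one ring carbon. On both sides of each reaction the group sits directly on N5, an atom whose bonds change.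

A reaction energy is, for both members, the difference between the separate, relaxed molecules of the two sides, left-hand side subtracted from right-hand side; two reaction energies within 1.0 kcal/mol of each other are too close to call; otherwise the more negative one is named as the lower; what is compared throughout is the reaction energy at B3LYP-D3(BJ)/def2-SVP in the gas phase; the same structures, optimised at B3LYP-D3(BJ)/def2-SVP, are used for both kinds of energy, and the harmonic frequencies come from that level; in the zero-point-corrected energy each molecule's electronic energy is raised by the zero-point energy of its harmonic vibrations.

Taken in electronic energy, the reaction energy is -10.9 kcal/mol in the 2-fluorophenyl member's case and -4.6 kcal/mol in the cyclobutyl member's; the two differ by 6.3 kcal/mol, with the 2-fluorophenyl member the lower.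

In the zero-point-corrected energy, -11.4 kcal/mol is computed as the reaction energy of the 2-fluorophenyl member, -5.0 kcal/mol as that of the cyclobutyl member: a difference of 6.4 kcal/mol, and the 2-fluorophenyl member lies lower.

The difference, the cyclobutyl member's reaction energy less the 2-fluorophenyl member's, is itself a reaction energy: that of a formal exchange, the cyclobutyl member's reaction run forwards and the 2-fluorophenyl member's run backwards.

As the kind of energy changes, the 2-fluorophenyl member's reaction energy shifts by -0.5 kcal/mol, the cyclobutyl member's by -0.4 kcal/mol: the difference goes from +6.3 kcal/mol to +6.4 kcal/mol, a change of 0.1 kcal/mol.

In this class, where 136 pairs of 126 reactions are counted, this change of the kind of energy shifts a reaction energy by 0.3 kcal/mol and the difference within a pair by 0.2 kcal/mol, median sizes; in eight pairs out of ten the difference changes by at most 0.3 kcal/mol; ranking is possible in electronic energy for 93 pairs: in the zero-point-corrected energy the ranking comes out the same in 92, opposite in none, too close to call in 1; the pairs counted for the class include this pair.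

Given a further pair from this class, the difference in the zero-point-corrected energy can be put equal to the one in electronic energy, a rule that is off by 0.3 kcal/mol or less eight times out of ten; in 92 of the 93 ranked pairs the lower member stays the same; single reaction energies are shifted more, but less than twice as much: 0.3 kcal/mol against 0.2 kcal/mol in the median; what is measured is the change of the kind of energy, not the error of the harmonic treatment.

For this pair the rule is off by 0.1 kcal/mol, a miss within the 0.3 kcal/mol that covers eight pairs in ten; the ranking is the same both times: the 2-fluorophenyl member lies lower in electronic energy and in the zero-point-corrected energy.

How often such an estimate holds was counted on some computed cases of the class; for further cases it may hold less often.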